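In `COC(OC)[C:5]#[N+:7][N-:2][C:6](C1CC1)=[O:9]>>COC(OC)[c:5]1[n:7][n:2][c:6](C2CC2)[o:9]1`, a dimethoxymethyl group sits on C5 and a cyclopropyl group sits on C6. C5 is triply bonded to N7, which bears a formal positive charge. N7 is joined to N2, which bears a formal negative charge, and N2 is joined to C6, the carbon of the carbonyl group that holds O9. O9 carries no substituent of its own. One bond is drawn as new: C5-O9 forms. N2-C6 rises to a double bond, C5-N7 drops to a double bond, and C6-O9 drops to a single bond. The formal charges on N7 and N2 are absent from the product. The product holds a five-membered ring.

The step drawn here, read from left to right, is a ring closure of an N-acyl nitrile imine to a 1,3,4-oxadiazole.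

How high is the barrier to this closure, and which single number stands for it? Which kind of energy is being quoted, and from which minimum is it counted?

Unless something else is named, barriers are counted from the reactant at its lowest located minimum and given in electronic energy, in the gas phase, at ωB97M-V/def2-TZVP//B3LYP-D3(BJ)/def2-SVP. For this closure the calculation finds a 5.8 kcal/mol barrier in electronic energy above the reactant at its lowest located minimum at ωB97M-V/def2-TZVP//B3LYP-D3(BJ)/def2-SVP in the gas phase. That bare electronic value opens a series of kinds of energy. Zero-point energy enters next, with a 5.3 kcal/mol barrier in electronic energy with zero-point energy above the reactant at its lowest located minimum at ωB97M-V/def2-TZVP//B3LYP-D3(BJ)/def2-SVP in the gas phase. Enthalpy is the following kind, and here the computed value is a 4.9 kcal/mol barrier in enthalpy above the reactant at its lowest located minimum at ωB97M-V/def2-TZVP//B3LYP-D3(BJ)/def2-SVP in the gas phase. The barrier, counted from the reactant at its lowest located minimum, moves by 0.9 kcal/mol when enthalpy takes the place of electronic energy at B3LYP-D3(BJ)/def2-SVP in the gas phase: the two values count as about the same.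

The activation term that enters a rate constant is the gap between the transition state and its starting minimum with thermal and entropy contributions counted at a given temperature and standard state. The harmonic treatment yields a 5.5 kcal/mol barrier in free energy (harmonic, 1 atm) above the reactant at its lowest located minimum at ωB97M-V/def2-TZVP//B3LYP-D3(BJ)/def2-SVP in the gas phase. The other standard state gives a 5.5 kcal/mol barrier in free energy (harmonic, 1 M) above the reactant at its lowest located minimum at ωB97M-V/def2-TZVP//B3LYP-D3(BJ)/def2-SVP in the gas phase. Grimme's treatment of the low modes brings a 5.5 kcal/mol barrier in free energy (low modes after Grimme, 1 atm) above the reactant at its lowest located minimum at ωB97M-V/def2-TZVP//B3LYP-D3(BJ)/def2-SVP in the gas phase. With the molar standard state, the calculation arrives at a 5.5 kcal/mol barrier in free energy (low modes after Grimme, 1 M) above the reactant at its lowest located minimum at ωB97M-V/def2-TZVP//B3LYP-D3(BJ)/def2-SVP in the gas phase. The barrier, counted from the reactant at its lowest located minimum, moves by 0.3 kcal/mol when free energy (low modes after Grimme, 1 M) takes the place of electronic energy at B3LYP-D3(BJ)/def2-SVP in the gas phase: the two values count as about the same.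

Which minimum serves as the zero? The path has a minimum of its own at the reactant end, and that minimum is a second starting point. This second zero carries a 5.3 kcal/mol barrier in electronic energy above the minimum at the reactant end of the path at ωB97M-V/def2-TZVP//B3LYP-D3(BJ)/def2-SVP in the gas phase.

The ring closure has a -41.1 kcal/mol reaction energy in electronic energy between the minima at the two ends of the path at ωB97M-V/def2-TZVP//B3LYP-D3(BJ)/def2-SVP in the gas phase. The same closure has a -32.3 kcal/mol reaction energy in electronic energy between the minima at the two ends of the path at B3LYP-D3(BJ)/def2-SVP in the gas phase.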